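The forecaster saw the structures, the bonds that change, the level and the medium, and it saw no number of the calculation. The reaction as drawn is `c1(OC(N(S(=O)(=O)c2ccc(cc2)Br)N[c:1]2[cH:2][cH:7]ccc2)=O)ccccc1.[CH3:6]>>c1cccc(c1)OC(=O)N(S(=O)(c1ccc(Br)cc1)=O)N[C:1]1[C@H:2]([CH:7]C=CC=1)[CH3:6]`. The step is an addition of a small carbon radical to a carbon of a six-membered aromatic ring. C1 bears the first nitrogen of a hydrazine chain, and the second nitrogen of that chain carries a phenyl carbamate group and a bromophenyl sulfonyl group. C2 is the neighbouring ring carbon and bears a hydrogen, and C7 is the next ring carbon beyond it. The methyl radical supplies C6. Between the two sides C2-C6 forms, while C1-C2 and C2-C7 drop to single bonds. As drawn, the product has its unpaired electron on C7.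

The forecaster reasoned that the small methyl radical should add with an electronic barrier close to that of its addition to benzene. It reasoned that the nitrogen on C1 would give only limited help, since the unpaired electron should lie mainly on C7 and the positions conjugated with it, a mistaken argument because C1 is itself one of those positions and shares the unpaired electron. It expected the sulfonyl and carbamate groups to weaken any donor effect further. It thought that dispersion contact with the large substrate might lower the electronic barrier slightly. The forecaster judged that the entropy penalty of bringing two species together at standard pressure would dominate the free energy barrier. The forecaster expected an early transition state because the addition should be clearly exothermic in enthalpy. It reasoned that such a transition state should have a long forming C2-C6 bond.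

From here on, the measure is gas-phase free energy (1 atm, 298 K, low modes after Grimme), from the separate molecules. The geometries and energies stem from OrbMol v2 (a neural network potential). This step has a reaction energy of -5.2 kcal/mol, between the separate, relaxed molecules of the two sides. The calculation gives an 18.0 kcal/mol barrier. The blind guess of 17.0 kcal/mol for the barrier lies 1.0 kcal/mol under the calculated value. A single initial conformer underlies the barrier.

Next come the geometries around C2. One ring bond shows C2-C7 at 1.38 Å at the path's reactant end, C2-C7 at 1.41 Å in the transition structure and C2-C7 at 1.50 Å in the path's last minimum. The other ring bond shows C1-C2 measuring 1.39 Å at the path's start, C1-C2 at 1.42 Å in the transition state and C1-C2 at 1.50 Å at the path's end. The new bond shows C2-C6 of length 1.55 Å at the product end of the path and C2-C6 at 2.20 Å at the transition state. The forecast of 2.30 Å for C2-C6 is 0.10 Å longer than the calculated value. The potential aims to copy ωB97M-V in def2-TZVPD. A fit to DFT on like steps raised the energy of the separated reactants by four tenths of a kcal/mol.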